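Let us begin at the reactant end of the path, with the two molecules exactly as drawn. Here is the whole step: `COC(=O)[N-:7]/[N+:9](C)=[N:6]/C.C[C:3]#[C:1]C(F)(F)F>>COC(=O)[N:7]1[N:9](C)[N:6](C)[C:1](C(F)(F)F)=[C:3]1C`. The step drawn here, read from left to right, is a 1,3-dipolar cycloaddition of an azimine to an alkyne.

Take the left-hand partner, `C/[N:6]=[N+:9](\C)[N-:7]C(=O)OC`. What do you see? A chain of three nitrogens. N7 carries the methoxycarbonyl group and the formal negative charge. N9, in the middle, carries a methyl group and the formal positive charge. N6, at the other end of the chain, carries a methyl group and is drawn with a double bond to N9. Now the other partner, `C[C:3]#[C:1]C(F)(F)F`. Each carbon of its triple bond carries one group: C3 has a methyl group and C1 has the trifluoromethyl group.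

Which bonds have to change? Compare the two sides of the arrow. Two bonds form, N6-C1 and N7-C3. N6-N9 is drawn double on the left and single on the right. C1-C3 is drawn triple on the left and double on the right. And what do you get on the right? The product, `COC(=O)N1C(C)=C(C(F)(F)F)N(C)N1C`, has a five-membered ring of three nitrogens in a row and two carbons.

That leaves you with three questions. Where on the path does the transition state lie? How high is it? And do N6-C1 and N7-C3 change together, or one after the other?

You need two conventions for the walk along the path. What follows is electronic energy at B3LYP-D3(BJ)/def2-SVP in the gas phase wherever nothing else is named, with each barrier counted from the complex of the two partners. By bond order is meant the Wiberg bond order in the IAO basis, by charge the IAO charge.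

Now look at the gap between N6 and C1 and the gap between N7 and C3, the two places where a new bond has to appear. At 1% of the stretch of the path in which the bonds change the electronic energy at B3LYP-D3(BJ)/def2-SVP in the gas phase is 8.5 kcal/mol above the complex of the two partners, with N6-C1 at 2.67 Å (bond order 0.05), N7-C3 at 2.63 Å (0.05).

Next, find the top of the climb. Where is it? The transition state lies at 48% of the stretch of the path in which the bonds change. How does that position count, going by the bonds? Judged by how far the bond changes have come, the transition state is early.

How high is that top? The climb comes out as a 15.6 kcal/mol barrier in electronic energy above the complex of the two partners at B3LYP-D3(BJ)/def2-SVP in the gas phase. Beside it stands an 18.6 kcal/mol barrier in electronic energy above the complex of the two partners at ωB97M-V/def2-TZVP//B3LYP-D3(BJ)/def2-SVP in the gas phase.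

Now for the third question. What do the two new bonds do relative to each other? Along the path N7-C3 and N6-C1 change together. And at the top itself? At the transition state, N7-C3 and N6-C1 are about equally far along. How many stages does that make? The path runs in one stage.

Then pass the saddle point and look at the same two contacts again, with their distances and bond orders. At 75% of the stretch of the path in which the bonds change the electronic energy at B3LYP-D3(BJ)/def2-SVP in the gas phase is 3.7 kcal/mol above the complex of the two partners, with N6-C1 at 1.82 Å (bond order 0.73), N7-C3 at 1.82 Å (0.69). The point at 75% of that stretch is not the path's end: its energy stands 51.0 kcal/mol above the minimum at the product end of the path. The calculation gives a -47.3 kcal/mol reaction energy in electronic energy between the minima at the two ends of the path at B3LYP-D3(BJ)/def2-SVP in the gas phase.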